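In the triazine `COC(=O)O[c:9]1nc[cH:2][n:4][n:6]1` the ring carbon C9 carries a methyl carbonate group through its oxygen and stands between N6 and an unlabelled ring nitrogen, while C2 carries hydrogen and is bonded to N4. In the alkyne `[CH:7]#[C:5]c1ccccc1F` the inner carbon C5 carries a phenyl ring with fluorine ortho to the point of attachment, and the terminal carbon C7 carries hydrogen. The step as drawn is `COC(=O)O[c:9]1nc[cH:2][n:4][n:6]1.Fc1ccccc1[C:5]#[CH:7]>>COC(=O)O[c:9]1nc[cH:2][cH:7][c:5]1-c1ccccc1F.[N:4]#[N:6]`. As drawn, from left to right, this step is a Diels-Alder reaction of a triazine or pyridazine with an alkyne in which dinitrogen leaves in the same kinetic step. From the saddle point the path followed at this level leads down to the aromatic ring and dinitrogen and passes the bicyclic adduct's geometry without stopping at a minimum. The two triazine carbons C9 and C2 stand para to each other across the six-membered ring, with N6 and N4 on one side of the ring and an unlabelled nitrogen and an unlabelled carbon on the other. Two bonds form: C9-C5 joins the carbonate-bearing ring carbon to the aryl-bearing alkyne carbon, and C2-C7 joins the two hydrogen-bearing carbons. Two bonds break, C9-N6 and N4-C2, and these cut N6 and N4 out of the ring as `[N:4]#[N:6]`, a triple bond between them, while the C5-C7 triple bond becomes an aromatic ring bond. The new ring is the pyridine of `COC(=O)O[c:9]1nc[cH:2][cH:7][c:5]1-c1ccccc1F`, with C5 and C7 in the places of N6 and N4: C5 bears the aryl group directly next to the carbonate on C9, and C7 and C2 each bear one hydrogen. Barriers from the separated molecules, in electronic energy, in the gas phase, on geometries optimised at B3LYP-D3(BJ)/def2-SVP. Between B3LYP-D3(BJ)/def2-SVP and ωB97M-V/def2-TZVP this step's barrier moves by +7.1 kcal/mol: from 16.9 kcal/mol to 24.0 kcal/mol. In its class the 296 steps computed alike have a median move of +4.1 kcal/mol; between +3.0 kcal/mol and +6.4 kcal/mol fall eight of ten moves: this step lies over the upper end of that span. A next step of this class computed alike: its barrier at B3LYP-D3(BJ)/def2-SVP plus the class's median, give or take 2.3 kcal/mol, is what to expect at ωB97M-V/def2-TZVP: it held in eight of ten or more of these steps. This step's own two misses: 7.1 kcal/mol with nothing added, 3.0 kcal/mol with the median added (21.0 kcal/mol against 24.0 kcal/mol); the second is outside the allowance. None of the 296 steps counted is this step.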